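Look with me at which groups sit on the reacting atoms in this step: `Fc1ccccc1[CH2:8][OH:6].C/[CH:7]=[N:2]/C>>Fc1ccccc1[CH:8]=[O:6].C[CH2:7][NH:2]C`. As drawn, from left to right, this step is an uncatalysed transfer of two hydrogens from an alcohol to an imine.

Start with the alcohol, `Fc1ccccc1[CH2:8][OH:6]`. What does C8 carry? It carries the oxygen O6, the hydrogen H8, one further hydrogen that bears no label, and a six-membered benzene ring. O6 in turn carries H6, and that pair is the hydroxyl group. The ring has a fluorine on the carbon next to the one joined to C8, so the fluorine sits on no reacting atom itself.

Now the imine, `C/[CH:7]=[N:2]/C`. C7 carries a methyl group and one hydrogen, and it is joined by a double bond to N2. N2 carries a methyl group of its own and no hydrogen.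

Which bonds have to change? Take each named hydrogen in turn. H8 starts on C8 and ends on C7: H8-C8 breaks, and H8-C7 forms. H6 starts on O6 and ends on N2: O6-H6 breaks, and H6-N2 forms. The two atoms that give up hydrogen, C8 and O6, are bonded to each other. The two atoms that take it up, C7 and N2, are the two ends of the double bond of the imine. The ring, the fluorine and the methyl groups keep their bonds as drawn.

And what is new on the right? C8-O6 rises to a double bond: `[O:6]=[CH:8]c1ccccc1F` is an aldehyde, and C8 still bears the ring and its unnamed hydrogen. C7-N2 drops to a single bond: `C[CH2:7][NH:2]C` is a secondary amine, where C7 now bears the former H8 and N2 now bears the former H6.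

Electronic energies in the gas phase, barriers from the separated molecules; both levels on geometries from B3LYP-D3(BJ)/def2-SVP. -6.9 kcal/mol: by so much this step's barrier moves from B3LYP/def2-SVP, 22.5 kcal/mol, to B3LYP-D3(BJ)/def2-SVP, 15.6 kcal/mol. The 50 steps of its class computed alike show -6.8 kcal/mol in the median for that change, eight of ten between -8.9 kcal/mol and -5.6 kcal/mol: this step lies inside that span. In eight of ten or more of these steps the class's median, added to the barrier at B3LYP/def2-SVP, gave the barrier at B3LYP-D3(BJ)/def2-SVP to within 2.1 kcal/mol: on a next step of the class computed alike allow for that much. For this step too the sum came within the allowance: 15.7 kcal/mol, 0.1 kcal/mol from its barrier at B3LYP-D3(BJ)/def2-SVP; taken as it is, the barrier at B3LYP/def2-SVP misses that at B3LYP-D3(BJ)/def2-SVP by 6.9 kcal/mol; this step is one of the 50 steps counted. This step's barrier is better taken from ωB97M-V/def2-TZVP, which on the same geometries gives 26.0 kcal/mol.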